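Student: How close can someone come to this transition state from the drawn structures alone, and what does the calculation say?

The forecaster could see the two molecules, the product, the bonds that change, and the method that the answer was to refer to. It could see no energy, no length and no bond order. The reaction it looked at is `O=C[c:7]1[cH:2][cH:6]o[cH:8]1.c1csc([CH:4]=[O:3])c1>>O=C[C:7]1=[CH:2][C@@H:6]2O[C@H:8]1[O:3][C@@H:4]2c1cccs1`. To fix the names: partner A is `O=C[c:7]1[cH:2][cH:6]o[cH:8]1`, which bears C2, C6, C7 and C8, and partner B is `[O:3]=[CH:4]c1cccs1`, which bears O3 and C4. In partner A the five-membered ring holds one oxygen atom, and C6 and C8 are the two carbon atoms next to that oxygen. A formyl group stands on C7, the neighbour of C8. In partner B the aldehyde carbon C4 hangs on a thiophene ring. In the product C6-C4 is a new bond and C8-O3 is a new bond, so a second ring closes across the furan ring, while C2-C7 rises to a double bond and C4-O3, C2-C6 and C7-C8 drop to single bonds.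

Now the reasoning. The forecaster reasoned that the furan ring would be a reluctant diene, since it would have to give up the stabilisation of its ring. It thought that the formyl group on C7 would drain electron density from that ring, and that the aldehyde of the other molecule would be an acceptor without strong activation. From a weak donor meeting such an acceptor, the forecaster expected a barrier on the high side.

For the two lengths the forecaster argued from polarity. It expected C6, remote from the formyl group, to be the more nucleophilic end of the diene, and it expected C4 to be the electrophilic site. The carbon-carbon contact should therefore be the shorter one at the saddle point. The forecaster thought that C8 would be deactivated by the neighbouring formyl group, and that O3 would be a poor partner until charge had developed at the carbon end. The carbon-oxygen contact was therefore expected to stay long.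

On the position along the path, the forecaster reasoned that the diene would have to distort a good deal and that the product would gain only some stability. It expected a transition state that was neither early nor late.

Then the calculation, starting with geometry. The reacting atoms form a ring of six atoms in an endo arrangement, and the path has a single stage. The optimised saddle point has a C6-C4 distance of 2.06 Å at the transition state. On that carbon-carbon contact, the forecast of 2.05 Å for C6-C4 was 0.01 Å too short, which counts as a hit. The other new contact comes out as a C8-O3 distance of 1.73 Å. The forecast of 2.38 Å for C8-O3 was 0.65 Å too long.

How far have the bonds come? A word on definitions: bond orders are Wiberg bond orders in the IAO basis and charges are IAO charges, at B3LYP-D3(BJ)/def2-SVP. By that count, C6-C4 has made 52% of its change in bond order at the transition state, and C8-O3 has made 62% of its change in bond order. The computed structure also gives a synchronicity of 0.92 at the transition state. As for where the saddle point lies along the path, the blind forecast that the transition state would be central holds: the transition state is central.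

What is left is the height. The convention: unless something else is named, an energy here is an electronic energy at ωB97M-V/def2-TZVP on geometries from B3LYP-D3(BJ)/def2-SVP in the gas phase, and a barrier is counted from the separated molecules. At the level of the geometry, the 31.7 kcal/mol of electronic energy to distort partner A, the 17.1 kcal/mol of electronic energy to distort partner B and the electronic interaction energy of -21.4 kcal/mol between them add up to the barrier of 27.4 kcal/mol in electronic energy above the separated molecules at B3LYP-D3(BJ)/def2-SVP in the gas phase. With the refined energies the climb is a 28.8 kcal/mol barrier in electronic energy above the separated molecules at ωB97M-V/def2-TZVP//B3LYP-D3(BJ)/def2-SVP in the gas phase. For this height, the blind forecast of 31.0 kcal/mol for the barrier in electronic energy above the separated molecules at ωB97M-V/def2-TZVP//B3LYP-D3(BJ)/def2-SVP in the gas phase was 2.2 kcal/mol too high.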